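How close can somebody come to this transition state with nothing but the structures in hand?

Let us begin with what the forecaster could see, and what it could not. It saw the structures, the bonds that change, the level, the medium and what was being asked. It saw no number from the calculation. The step in front of it was this: `Cl[C:6]#[N+:3][N-:5]c1ccccc1.C[C:8](C)=[CH2:1]>>C[C:8]1(C)[N:5](c2ccccc2)[N:3]=[C:6](Cl)[CH2:1]1`.

As drawn, from left to right, this step is a 1,3-dipolar cycloaddition of a nitrile imine to an alkene.

Partner A is `Cl[C:6]#[N+:3][N-:5]c1ccccc1`, which bears N3, N5 and C6, and partner B is `[CH2:1]=[C:8](C)C`, which bears C1 and C8. In the drawing, N3 sits in the middle of a three-atom chain with C6 and N5 at its ends. N3 carries the formal positive charge and N5 the formal negative one. C6 bears the chlorine, N5 bears the phenyl ring, C8 bears two methyl groups, and C1 is the methylene end of the double bond. Two bonds form, C6-C1 and N5-C8, and they close a ring of five atoms. C6-N3 is drawn as a triple bond in partner A and as a double bond in the product. C1-C8 drops to a single bond.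

From there, the forecaster reasoned that C6 would reach for the alkene first. It expected the two methyl groups on C8 to push electron density toward C1. It thought the chlorine would make C6 more electrophilic. It also expected the phenyl ring to soften N5 as a partner. The forecaster concluded that C6-C1 would be the shorter of the two new bonds at the transition state. It reasoned that an exothermic addition of this kind should have a transition state resembling the reactants. It expected the polar match between the alkene and the chlorine-bearing dipole to set the height of the barrier.

Now the calculation. The saddle point has a single imaginary frequency of 207i cm-1, and along the path the bonds change in one stage. C6-C1 makes up 71% of the stretching of the two forming bonds in the imaginary mode, and N5-C8 makes up 29% of the stretching of the two forming bonds in the imaginary mode.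

Take the carbon end of the new ring, where the optimised structure places C6-C1 at 2.39 Å at the transition state. The forecast of 2.20 Å for C6-C1 turned out 0.19 Å too short.

Then the nitrogen end, where the computed geometry has N5-C8 at 2.69 Å. The forecast of 2.52 Å for N5-C8 turned out 0.17 Å too short.

The closed ring has C6-C1 at 1.50 Å at the product end of the path and N5-C8 at 1.51 Å.

The next question is how far each bond has come, and here by bond order is meant the Wiberg bond order in the IAO basis, by charge the IAO charge, at B3LYP-D3(BJ)/def2-SVP. The two new bonds stand at a C6-C1 bond order of 0.20 at the transition state and an N5-C8 bond order of 0.11. The bonds of the old chain and the old double bond carry a C6-N3 bond order of 2.01, an N3-N5 bond order of 1.41 and a C1-C8 bond order of 1.71. C6-C1 has made 20% of its change in bond order, and N5-C8 has made 12% of its change in bond order. On average the two forming bonds stand at 16% of their change in bond order, with a synchronicity of 0.76 at the transition state.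

The blind forecast that the transition state would be early holds: the saddle point is early.

Turning to the frontier orbitals of the two partners, the gap from the HOMO of partner A to the LUMO of partner B at B3LYP-D3(BJ)/def2-SVP, 6.6 eV, is larger than the gap from the HOMO of partner B to the LUMO of partner A at B3LYP-D3(BJ)/def2-SVP, 4.3 eV.

What remains is the energy, and unless something else is named, barriers are counted from the complex of the two partners and given in electronic energy with zero-point energy, in the gas phase, at ωB97M-V/def2-TZVP//B3LYP-D3(BJ)/def2-SVP. For the whole step the calculation gives a -64.9 kcal/mol reaction energy at ωB97M-V/def2-TZVP//B3LYP-D3(BJ)/def2-SVP in the gas phase, in electronic energy with zero-point energy, between the minima at the two ends of the path.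

The climb to the saddle point comes out as a barrier of 8.4 kcal/mol at ωB97M-V/def2-TZVP//B3LYP-D3(BJ)/def2-SVP in the gas phase, in electronic energy with zero-point energy, above the complex of the two partners.

The blind forecast of 12.0 kcal/mol for the barrier in electronic energy with zero-point energy above the complex of the two partners at ωB97M-V/def2-TZVP//B3LYP-D3(BJ)/def2-SVP in the gas phase turned out 3.6 kcal/mol too high.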